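`C=C[N+:7](O)([O-:2])[C:8](N)=O`

Three atoms carry this step: N7, O2 and C8. At the saddle point the reacting atoms form a ring of three atoms. I start there and read the rest from the drawing.

The reactant is `C=C[N+:7](O)([O-:2])[C:8](N)=O`. N7 bears a positive formal charge and four substituents: the vinyl group, a hydroxyl group, the oxide O2 with its negative formal charge, and the carbamoyl carbon C8. The product is `C=C[N:7](O)[O:2][C:8](N)=O`. Here N7 is neutral and has three substituents. C8 now hangs on O2.

I list the changes. C8-O2 forms. N7-C8 breaks. The carbamoyl group moves from nitrogen to the neighbouring oxygen, and the formal charges vanish. O2 stays attached to N7 throughout. The vinyl group and the hydroxyl group stay where they are. That is the whole step.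

The saddle point and the minima on both sides were optimised at B3LYP-D3(BJ)/def2-SVP in the gas phase. The other levels are single points on those geometries.

Now my questions. How high is the barrier at the level of the geometries? What do the other levels make of it? Which way does each number move, and by how much?

I fix the convention: what follows is electronic energy at B3LYP-D3(BJ)/def2-SVP in the gas phase wherever nothing else is named, with each barrier counted from the minimum at the reactant end of the path.

I take the barriers in order of level names, all at once: the barrier in electronic energy above the minimum at the reactant end of the path in the gas phase, always with the saddle point and the minima on both sides as optimised at B3LYP-D3(BJ)/def2-SVP, comes to 18.1 kcal/mol at B3LYP-D3(BJ)/def2-SVP, 17.3 kcal/mol at B3LYP/def2-SVP and 15.4 kcal/mol at ωB97M-V/def2-TZVP.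

Next, the reaction energies, in the same order. The level of the geometries yields a -21.1 kcal/mol reaction energy in electronic energy between the minima at the two ends of the path at B3LYP-D3(BJ)/def2-SVP in the gas phase. With the dispersion term left out I have a -23.5 kcal/mol reaction energy in electronic energy between the minima at the two ends of the path at B3LYP/def2-SVP//B3LYP-D3(BJ)/def2-SVP in the gas phase. The third level returns a -23.0 kcal/mol reaction energy in electronic energy between the minima at the two ends of the path at ωB97M-V/def2-TZVP//B3LYP-D3(BJ)/def2-SVP in the gas phase.

Now the shifts in the barrier. On the dispersion term: at B3LYP-D3(BJ)/def2-SVP, in electronic energy, the D3(BJ) dispersion term moves the barrier, counted from the minimum at the reactant end of the path, by 0.8 kcal/mol, which counts as about the same. For the third level, set against B3LYP-D3(BJ)/def2-SVP, ωB97M-V/def2-TZVP//B3LYP-D3(BJ)/def2-SVP lowers the barrier, counted from the minimum at the reactant end of the path, by 2.7 kcal/mol, both in electronic energy in the gas phase.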